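The case discussed here starts at the reactant end of the path, and the step as drawn is `CC[C:1]#[N+:7][CH-:3][C:6]1=[C:8]([CH3:10])CCCC1>>CC/[CH:1]=[N:7]/[CH:3]=[C:6]1/CCCC[C:8]1=[CH2:10]`. The step drawn here, read from left to right, is a [1,6] shift of hydrogen from a methyl group, cis to the dipole on the far carbon of the vinyl group, to the nitrile carbon of a C-vinyl nitrile ylide, giving a 2-azatriene.

In the reactant, C1 carries the ethyl group and a triple bond to N7, which bears the formal positive charge. N7 is bonded to C3, a carbon with one hydrogen and the formal negative charge. C3 is attached to C6, a member of a six-membered ring, and C6 is double-bonded to the neighbouring ring atom C8. The remaining four ring atoms are methylene groups. C8 holds the methyl carbon C10, and H10 is one of the three hydrogens on C10.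

The product keeps the ring and the ethyl group. Of the bonds drawn as made or lost, H10-C1 forms and H10-C10 breaks, and H10 moves from C10 to C1. C10-C8 rises to a double bond, and C10 becomes a methylene end on the ring. C8-C6 drops to a single bond. C6-C3 rises to a double bond. The link between C1 and N7 is drawn double in the product, which carries no formal charges.

Two conventions apply from here on. Energies are given in electronic energy at B3LYP-D3(BJ)/def2-SVP in the gas phase and a barrier is counted from the minimum at the reactant end of the path, unless something else is named. The charges are IAO charges and the bond orders are of Wiberg's kind, in the IAO basis.

The atoms to follow along the path are H10, C10 and C1. Once 27% of the stretch of the path in which the bonds change lies behind, the electronic energy at B3LYP-D3(BJ)/def2-SVP in the gas phase has come to 7.1 kcal/mol above the minimum at the reactant end of the path; H10-C1 measures 1.81 Å (bond order 0.11), H10-C10 measures 1.13 Å (0.83).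

Where does the transition state lie? The transition state lies at 55% of the stretch of the path in which the bonds change. How high does the path stand at that point? The calculation gives an 11.6 kcal/mol barrier above the minimum at the reactant end of the path, in electronic energy at B3LYP-D3(BJ)/def2-SVP in the gas phase. Beside it stands a 15.2 kcal/mol barrier above the minimum at the reactant end of the path, in electronic energy at ωB97M-V/def2-TZVP//B3LYP-D3(BJ)/def2-SVP in the gas phase. Is this transition state early or late? Early or late is judged here by the bond orders: on average the two forming and breaking bonds have come 45% of their way at the transition state (early under 40%, late over 60%), which makes it central; the place on the way, in per cent of the stretch, is a second measure. Along the path the bonds change in one stage.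

The next point to look at again concerns H10, C10 and C1. Once 75% of the stretch of the path in which the bonds change lies behind, the electronic energy at B3LYP-D3(BJ)/def2-SVP in the gas phase has come to 3.5 kcal/mol above the minimum at the reactant end of the path; H10-C1 measures 1.13 Å (bond order 0.79), H10-C10 measures 1.72 Å (0.13). The point at 75% of that stretch is not the path's end: its energy stands 17.2 kcal/mol above the minimum at the product end of the path. The step as drawn has a reaction energy that comes to -13.7 kcal/mol between the minima at the two ends of the path, in electronic energy at B3LYP-D3(BJ)/def2-SVP in the gas phase.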